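`C1CCC[C:5]([CH3:9])([N+:1](=[O:6])[O-:2])CC1`

Two groups sit on the ring carbon C5 of the reactant: a nitro group, attached through its nitrogen N1, and a methyl group, whose carbon is C9. The step as drawn is `C1CCC[C:5]([CH3:9])([N+:1](=[O:6])[O-:2])CC1>>C1CCC[C:5](=[CH2:9])CC1.[N:1](=[O:6])[OH:2]`. The step drawn here, read from left to right, is a five-centre loss of nitrous acid from a nitroalkane. On the left stands one molecule, `[CH3:9][C:5]1([N+:1](=[O:6])[O-:2])CCCCCC1`, with a ring of seven carbon atoms. On the right stand two molecules, the alkene `[CH2:9]=[C:5]1CCCCCC1` and nitrous acid, `[O:6]=[N:1][OH:2]`. C5 carries no hydrogen of its own, and H9 is one of the three hydrogens of the methyl group. The nitro group is drawn with a formal positive charge on N1 and a formal negative charge on O2, and its other oxygen, O6, is doubly bonded to N1. The chain of bonds from H9 through C9, C5 and N1 to O2 is present in the reactant, and H9-O2 joins its two ends. That bond is the new one on the product side. H9-C9 and C5-N1 are gone. C9-C5 rises to a double bond, and C9 is the methylene end of the alkene. In nitrous acid, the former H9 sits on O2, and N1 and O2 bear no formal charge. N1, O2, O6 and H9 make up that molecule, and every carbon atom of the reactant belongs to the alkene. A reaction energy here is the product side's energy less the reactant side's, taken between the separate, relaxed molecules of the two sides; the level is B3LYP-D3(BJ)/def2-SVP in the gas phase, for geometries and harmonic frequencies too; the class is one in which one molecule becomes two. The correction of this step is -4.0 kcal/mol: its reaction energy is 28.6 kcal/mol in electronic energy and 24.6 kcal/mol with zero-point energy. The correction is a change in zero-point energy, the energy that every vibration keeps even at absolute zero: where one molecule splits, some of its vibrations turn into translation and rotation of the two parts, which takes from the product side's zero-point energy. Whatever the class, over 8,900 computed steps in which one molecule becomes two, the largest with 27 non-hydrogen atoms, the middle one of the corrections is -3.7 kcal/mol; four in five stay between -5.0 kcal/mol and -2.4 kcal/mol; a step of an unknown class can go by the rule by the count of molecules: take 3.7 kcal/mol off its electronic reaction energy, with a margin of 1.3 kcal/mol. Among 94 counted steps of this class the median correction is -4.4 kcal/mol; -4.7 kcal/mol to -3.8 kcal/mol holds four in five; this step's own correction lies inside that range. For a further step of the class: take 4.4 kcal/mol off its electronic reaction energy to obtain the one with zero-point energy; margin 0.6 kcal/mol, and at least four in five of the counted corrections lie that near the median; the margins told here describe the correction's spread, not the reaction energy's accuracy. Worked on this step, the rule by the count of molecules gives 24.9 kcal/mol; the calculation has 24.6 kcal/mol; the two lie 0.3 kcal/mol apart, inside the count's margin of 1.3 kcal/mol. By the class's rule the estimate is 28.6 kcal/mol less 4.4 kcal/mol, or 24.2 kcal/mol: a gap of 0.4 kcal/mol to the computed 24.6 kcal/mol, inside that rule's margin of 0.6 kcal/mol; the nearer estimate is the one by the count of molecules.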